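In the reactant `O=[CH:8][NH:5][CH:7]=O` one nitrogen, N5, carries a hydrogen and two formyl groups. Each formyl carbon, C7 and C8, holds a carbonyl oxygen and one hydrogen. H7 is the hydrogen on C7.

Which bonds have to change? The products are `O=[CH2:8]` and `O=[C:7]=[NH:5]`. The former H7 is bonded to C8 there, so C8-H7 forms and C7-H7 breaks. The nitrogen stays with C7, so N5-C8 breaks. The reacting atoms C7, H7, C8 and N5 form a ring of four atoms at the transition state.

What would one expect from the structures alone? The forecaster reasoned that the nitrogen lone pair is shared with both carbonyl groups, so that N5-C8 should resist stretching. It reasoned that the hydrogen would have to shift between two carbons at a poor angle for overlap. The forecaster thought that the cumulated product would offset some of this cost, so that the barrier should be high but not extreme. The forecaster argued that N5-C8 would need to be well stretched before the lone pair could build the new double bond to C7, which it thought would in turn loosen C7-H7. It therefore expected N5-C8 to be further along at the saddle point than C8-H7.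

Bond orders (Wiberg, IAO basis) and IAO charges are ours, at B3LYP-D3(BJ)/def2-SVP on the geometries of the data set of Grambow, Pattanaik and Green, as is any energy named at that level. The saddle point and the energies at B97-D3/def2-mSVP are that set's own: electronic energies in the gas phase, each side as the set optimised it, the molecules of a side together as one complex. The set checked that the motion of the imaginary mode fits the bonds that change, and it reports no path followed down from the saddle point.

How long are the changing bonds at the saddle point? The optimised structure has C8-H7 at 1.38 Å and C7-H7 at 1.42 Å and N5-C8 at 1.90 Å at the transition state. For reference, the two bonds that break stand at C7-H7 at 1.11 Å in the reactant and N5-C8 at 1.39 Å. On the forming bond to hydrogen: the blind forecast of 1.40 Å for C8-H7 at the transition state was 0.02 Å too long, which counts as a hit. The forecast of 1.85 Å for N5-C8 was 0.05 Å too short, which counts as a hit.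

How far has each bond come? In shares of bond order, C8-H7 has made 50% of its change in bond order, C7-H7 has made 58% of its change in bond order, and N5-C8 has made 62% of its change in bond order. The bond that stays, between nitrogen and C7, shows a bond order of 1.54 for C7-N5. As for the carbon-nitrogen bond set against the new bond to hydrogen, the blind forecast that N5-C8 would be further along than C8-H7 at the transition state has the numbers leaning in its favour: they put N5-C8 ahead, though not by enough on every measure for a firm call.

Which side does the saddle point look like? On average the three forming and breaking bonds stand at 56% of their change in bond order at the transition state, and this is a central transition state.

How high is the climb? The calculation finds a barrier of 64.0 kcal/mol above the reactant. Regarding that height, the blind forecast of 62.0 kcal/mol for the barrier was 2.0 kcal/mol too low, which counts as a hit.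

How do the two sides compare? Between them lies a reaction energy of 19.0 kcal/mol. The way back has a reverse barrier above the products' complex that comes to 45.0 kcal/mol.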